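Drawn as `C1c2c(ccc(c2)Nc2nc(OC[CH:8]=[CH2:5])[c:3]c(N)n2)CC1>>C1c2ccc(cc2CC1)Nc1nc2OC[CH:8][CH2:5][c:3]2c(N)n1`, the step has its reacting carbon C3 on a pyrimidine ring, flanked by the ring carbon bearing the amino group and the ring carbon bearing the allyloxy group. C3 carries the unpaired electron and no hydrogen. The arylamino group sits across the ring, on the carbon between the two ring nitrogens. The tether runs from the ring carbon next to C3 through oxygen and a methylene group to C8, and C5 is the methylene end of the alkene.

This is a six-membered ring closure by an aryl radical onto an allyl group.

The bookkeeping is short: C5-C3 forms, C5-C8 becomes single, and the unpaired electron sits on C8 in the product. The new ring contains C3, C5, C8, the oxygen, the methylene group and the ring carbon bearing that oxygen. That leaves the practical questions. How far apart are C5 and C3 in the transition state? How long is C5-C8 there? What does the closure cost, and where does it finish?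

The computation shows a C5-C3 length of 2.33 Å at the saddle, with a C5-C8 length of 1.35 Å at the saddle point. For comparison, the two outer pictures give C5-C8 of length 1.32 Å at the start of the path, a C5-C8 distance of 1.48 Å at the path's end and a C5-C3 distance of 1.50 Å at the product end of the path.

Now the energy: gas-phase free energy (low modes after Grimme, 298 K, 1 atm) is meant, counted from the reactant-side minimum. Both geometries and energies were produced by OrbMol v2 (a neural network potential). The closure faces a barrier of 6.3 kcal/mol. For the step as a whole, the computation yields a reaction energy of -39.9 kcal/mol, from one end of the path to the other. A single starting conformer lies behind the barrier. The potential was built to copy ωB97M-V with def2-TZVPD.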